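Note to self, on this step: `[O:7]=[CH:3]c1ccc(nc1)-c1cc2c(cc1)[nH]cc2.[C:2]([C@@H]1CCC[N:6]1[C:5]1=[CH:1]CCCC1)([OH:8])=O>>C1CC[C@@H]([C:2]([O-:8])=O)/[N+:6]1=[C:5]1/[C@H:1]([C@H:3](c2ccc(nc2)-c2ccc3[nH]ccc3c2)[OH:7])CCCC1`.

The forecaster pictured C1 adding to C3 in one cyclic event, with the acid of the proline unit handing H8 to O7 in that same event. It reasoned that N6 would push its lone pair through C5 into C1. It thought that an iminium centre and a carboxylate would then sit next to each other in the product. The forecaster argued that the electron-poor pyridine ring should make C3 a better target than in an ordinary aryl aldehyde, and that the enamine should be a good donor. It assumed that the acid would touch O7 in the reactants, and that this weak contact would tighten at the transition state. In the gas phase charge separation should be costly, and the only compensation should come from the nearby charged pair and from the proton moving in step. The forecaster concluded that no separate charged intermediate would be needed, and that this would keep the barrier down.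

The forecaster reasoned that O7 would turn basic only once C3 had taken up substantial electron density. It expected the saddle point to be reasonably advanced in carbon-carbon bonding, with C3-C1 shorter than in a typical early addition. It expected the proton to move late, shared between O8 and O7 at the transition state. It judged that H8 would sit slightly nearer to O7 than to O8, and that O7-H8 would be clearly stretched compared with a finished hydroxyl.

Now what the drawing itself shows. In the substrate C3 is the aldehyde carbon, double-bonded to O7. In the cyclohexanone proline enamine C1 is double-bonded to C5, C5 is bonded to N6, and C2 is the acid carbon, with H8 on O8. In the product C3-C1 is a new bond, O7-H8 forms and H8-O8 breaks. C5-C1 turns into a single bond, N6-C5 turns into a double bond and O7-C3 falls to a single bond. N6 bears a formal positive charge in the product, and O8 a formal negative one.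

The drawing shows an addition of a proline enamine to an aldehyde.

The origin of both energies and geometries is OrbMol v2 (a neural network potential).

Barriers start from the complex of both partners, as gas-phase electronic energy.

How high is the climb? The calculation returns a 10.3 kcal/mol barrier. A single conformer and arrangement of the partners was followed, and a lower one may exist.

The blind guess of 12.0 kcal/mol for the barrier came out 1.7 kcal/mol too high.

Across the whole step there is a -3.2 kcal/mol reaction energy between the minima at either end.

Now the geometry. The bond orders are Wiberg's, from GFN2-xTB.

The finished carbon-carbon bond has a C3-C1 distance of 1.57 Å at the path's end, against a C3-C1 distance of 1.96 Å at the transition state.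

The guess of 1.90 Å for C3-C1 was 0.06 Å too short.

The same contact carries a C3-C1 bond order of 0.44. The neighbouring bonds come to a C5-C1 bond order of 1.31, an N6-C5 bond order of 1.39 and an O7-C3 bond order of 1.41.

The acid end is next. The reactant has an H8-O8 length of 0.98 Å at the start of the path, and the saddle point has H8-O8 measuring 1.05 Å in the transition state. At that saddle point the acid group shows an H8-O8 bond order of 0.64 and an O8-C2 bond order of 1.26. O7 bears the former H8 in the product, with O7-H8 at 0.99 Å at the product end of the path. The saddle point has an O7-H8 bond order of 0.19 in the transition structure for this contact.

O7-H8 in the transition structure, 1.44 Å, is longer than H8-O8, 1.05 Å. The guess that H8 would sit slightly nearer to O7 than to O8 did not hold.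

The blind guess of 1.20 Å for O7-H8 at the saddle point ended up 0.24 Å too short. The potential was built to copy ωB97M-V/def2-TZVPD. To match DFT on similar steps, the energy of the saddle point was lowered by three tenths of a kcal/mol. Electronic energies include no zero-point energy, and a hydrogen moves in this step.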